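`O=[C:1]1[CH2:8][C@@H:9](c2ccoc2)[O:5]1`

A carbonyl oxygen sits on C1 and a furan ring sits on C9 in the reaction `O=[C:1]1[CH2:8][C@@H:9](c2ccoc2)[O:5]1>>O=[C:1]=[O:5].c1cc([CH:9]=[CH2:8])co1`. As drawn, from left to right, this step is a loss of carbon dioxide from a beta-lactone ([2+2] cycloreversion to an alkene). The reactant is a four-membered lactone with the ring sequence C1, C8, C9, O5. C1 is the carbonyl carbon, bonded to the ring oxygen O5 and to the methylene carbon C8. C9 bears one hydrogen and the furan ring, and it is drawn as a stereocentre. The furan joins C9 through a ring carbon that stands one atom away from the furan oxygen. Two bonds break: C8-C1 and C9-O5. These two bonds share no atom, so the lactone ring separates into a fragment of C1 and O5 and a fragment of C8 and C9. O5-C1 rises to a double bond, and C1 becomes the carbon of carbon dioxide, with the carbonyl oxygen as its other oxygen. C8-C9 rises to a double bond, which gives the vinylfuran a terminal methylene end at C8 and an alkene carbon at C9 that is no stereocentre. A barrier is counted from the reactant at its lowest located minimum; all barriers rest on electronic energies from B3LYP-D3(BJ)/def2-SVP; the structures are the gas-phase ones throughout, and a solvent model is laid on them in single-point calculations. From the gas phase to a conductor-like polarizable continuum model of toluene this step's barrier goes from 30.0 kcal/mol to 26.7 kcal/mol, and the shift is -3.3 kcal/mol. Among the steps counted for the class, 172 in all, eight of ten shifts lie from -3.5 kcal/mol to -0.3 kcal/mol, around a median of -2.1 kcal/mol; this step is one of the counted; it lies within that span. If a further step of this class is in question, to get the barrier in the conductor-like model of toluene, take 2.1 kcal/mol off the one in the gas phase; the margin on that is 1.8 kcal/mol, the farthest that the span runs from its median; the margin takes up the spread of the shift: how near a continuum model comes to a real solvent is another matter; with 1.8 kcal/mol of margin on 2.1 kcal/mol, eight cases of ten share the sign of the shift, while its size runs from -3.5 kcal/mol to -0.3 kcal/mol. Worked through for this step, 30.0 kcal/mol less 2.1 kcal/mol equals 27.9 kcal/mol; computed in the conductor-like model of toluene, the barrier is 26.7 kcal/mol; the two lie 1.2 kcal/mol apart, inside the margin; without the 2.1 kcal/mol of the rule the gap is 3.3 kcal/mol.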